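`Br[c:7]1[cH:4][cH:6]o[cH:1]1.O=C[CH:8]=[CH2:3]`

Follow the ring of atoms in which the bonds change: C1, C7, C4 and C6 of the bromofuran `Br[c:7]1[cH:4][cH:6]o[cH:1]1`, then C8 and C3 of the aldehyde `[CH2:3]=[CH:8]C=O`. At the saddle point these reacting atoms form a ring of six, and the approach is exo, with the aldehyde s-cis. What happens around that ring? C6-C8 forms and C1-C3 forms. C6-C4 drops to a single bond, and C7-C1 drops to a single bond. C4-C7 rises to a double bond. C8-C3 drops to a single bond. The bromine stays on C7, the oxygen of the furan stays between C1 and C6 as a bridge, and the aldehyde group stays on C8. You can check all of this in the product, `O=C[C@H]1C[C@H]2O[C@@H]1C=C2Br`.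

Now you need an energy, and an energy needs a convention. Here it is: unless something else is named, an energy here is an electronic energy at B3LYP-D3(BJ)/def2-SVP in the gas phase, and a barrier is counted from the separated molecules. The saddle point and the minima on both sides were optimised there, and every other level is a single point on those structures.

How high is the step at the geometry's own level? The calculation finds a barrier in electronic energy above the separated molecules at B3LYP-D3(BJ)/def2-SVP in the gas phase that comes to 12.9 kcal/mol. What does the product side look like? You get a reaction energy of -10.8 kcal/mol in electronic energy between the separate, relaxed molecules of the two sides at B3LYP-D3(BJ)/def2-SVP in the gas phase.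

What does each of the other levels make of this same saddle point? Take them one name at a time. The nearest name comes with a barrier in electronic energy above the separated molecules at B3LYP/6-31G(d)//B3LYP-D3(BJ)/def2-SVP in the gas phase that comes to 20.3 kcal/mol. As for the shift, set against B3LYP-D3(BJ)/def2-SVP, B3LYP/6-31G(d)//B3LYP-D3(BJ)/def2-SVP raises the barrier, counted from the separated molecules, by 7.4 kcal/mol, both in electronic energy in the gas phase. Its product side shows a reaction energy of -5.2 kcal/mol in electronic energy between the separate, relaxed molecules of the two sides at B3LYP/6-31G(d)//B3LYP-D3(BJ)/def2-SVP in the gas phase.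

Next name. Here the computed value is a barrier in electronic energy above the separated molecules at M06-2X/def2-TZVP//B3LYP-D3(BJ)/def2-SVP in the gas phase that comes to 17.3 kcal/mol. Set against B3LYP-D3(BJ)/def2-SVP, M06-2X/def2-TZVP//B3LYP-D3(BJ)/def2-SVP raises the barrier, counted from the separated molecules, by 4.4 kcal/mol, both in electronic energy in the gas phase. For the whole step this level has a reaction energy of -11.8 kcal/mol in electronic energy between the separate, relaxed molecules of the two sides at M06-2X/def2-TZVP//B3LYP-D3(BJ)/def2-SVP in the gas phase.

One name is left. It yields a barrier in electronic energy above the separated molecules at PBE0-D3(BJ)/def2-TZVP//B3LYP-D3(BJ)/def2-SVP in the gas phase that comes to 11.8 kcal/mol, and beside it stands a reaction energy of -16.7 kcal/mol in electronic energy between the separate, relaxed molecules of the two sides at PBE0-D3(BJ)/def2-TZVP//B3LYP-D3(BJ)/def2-SVP in the gas phase. And the shift? Set against B3LYP-D3(BJ)/def2-SVP, PBE0-D3(BJ)/def2-TZVP//B3LYP-D3(BJ)/def2-SVP lowers the barrier, counted from the separated molecules, by 1.1 kcal/mol, both in electronic energy in the gas phase.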